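Two bonds have to be made in `[CH:3]#[N+:8][O-:4].C[C@H](Br)[CH:7]=[O:6]>>C[C@H](Br)[C@@H:7]1[O:4][N:8]=[CH:3][O:6]1`: C3-O6 and O4-C7. No atom leaves: everything in the two starting molecules ends up in the one product, `C[C@H](Br)[C@H:7]1[O:6][CH:3]=[N:8][O:4]1`. For anyone planning the step, that makes the bookkeeping simple, with the same count of atoms on both sides. On the left stands `[CH:3]#[N+:8][O-:4]`, a chain of three heavy atoms, C3, N8 and O4, with one hydrogen on C3, a formal plus charge on N8 and a formal minus charge on O4. Next to it is `C[C@H](Br)[CH:7]=[O:6]`, where C7 carries the carbonyl oxygen O6 and is joined to a carbon bearing bromine and a methyl group.

As drawn, from left to right, this step is a 1,3-dipolar cycloaddition of a nitrile oxide to a carbonyl group.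

C3 ends up bonded to O6, and C7 to O4. The product has a five-membered ring with two oxygens, one nitrogen and two carbons. Read round the ring, the sequence is C7, O4, N8, C3, O6, and back to C7. C3-N8 is drawn triple on the left and double on the right. O6-C7 drops to a single bond. The product carries no formal charges, and the carbon with bromine stands outside the ring, attached to C7, which is a new stereocentre as drawn.

Two matters are open for whoever plans this step: where the summit of the path lies and what it costs to reach it. Bond orders are Wiberg bond orders in the IAO basis. For reading the numbers, unless something else is named, an energy here is an electronic energy at B3LYP-D3(BJ)/def2-SVP in the gas phase and a barrier is counted from the complex of the two partners. The pairs to watch are C3 with O6 and O4 with C7. 1% into the stretch of the path in which the bonds change, the electronic energy at B3LYP-D3(BJ)/def2-SVP in the gas phase stands at 8.2 kcal/mol above the complex of the two partners; C3-O6 is 2.40 Å long (bond order 0.04), O4-C7 is 2.47 Å long (0.07).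

Where does the transition state lie? The transition state lies at 38% of the stretch of the path in which the bonds change. How far have the two forming bonds come at that point? The two forming bonds have made 30% of their change in bond order at the transition state, on average: by that measure (under 40% early, over 60% late) it is early; where it lies on the way, in per cent of the stretch, is another measure. And what does it cost to get there? The calculation gives a barrier of 17.9 kcal/mol in electronic energy above the complex of the two partners at B3LYP-D3(BJ)/def2-SVP in the gas phase; next to it stands a barrier of 18.9 kcal/mol in electronic energy above the complex of the two partners at ωB97M-V/def2-TZVP//B3LYP-D3(BJ)/def2-SVP in the gas phase.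

Along the path the bonds change in one stage. Back to the same pairs, C3 with O6 and O4 with C7. 95% into the stretch of the path in which the bonds change, the electronic energy at B3LYP-D3(BJ)/def2-SVP in the gas phase stands at 19.7 kcal/mol below the complex of the two partners; C3-O6 is 1.37 Å long (bond order 1.02), O4-C7 is 1.60 Å long (0.84). The path goes on beyond the point at 95% of that stretch: the energy there is still 7.6 kcal/mol above the minimum at the product end of the path. The step as a whole comes out with a -27.3 kcal/mol reaction energy in electronic energy between the minima at the two ends of the path at B3LYP-D3(BJ)/def2-SVP in the gas phase. B3LYP-D3(BJ)/def2-SVP puts this step's reaction energy too high: on the same geometries ωB97M-V/def2-TZVP gives -35.8 kcal/mol.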